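In `COC(OC)[CH2:7][CH2:6][Se@:9](C)=[O:1]>>COC(OC)[CH:7]=[CH2:6].C[Se:9][OH:1]`, which bonds have to be made and which have to be broken?

As drawn, from left to right, this step is a selenoxide syn elimination.

H7-O1 is the one new bond on the product side, while H7-C7 and C6-Se9 are the two that are gone. Take the molecules one at a time, beginning with the left side. There stands one molecule, `COC([CH2:7][CH2:6][Se@:9](C)=[O:1])OC`, with its reacting atoms in a short chain. Se9 is the selenium atom of the selenoxide: it is joined to C6 by a single bond and to O1 by a double bond, and it also carries a methyl group. The drawing marks Se9 as a stereocentre. C6 is a methylene carbon at the end of the carbon chain. Its neighbour C7 is a methylene carbon too, and one of its two hydrogens is H7. Beyond C7 stands an acetal carbon bearing two methoxy groups.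

The right side holds two molecules. The first is `[CH2:6]=[CH:7]C(OC)OC`, an alkene in which C7-C6 rises to a double bond, and C6 is now its terminal methylene end. The second is `C[Se:9][OH:1]`, in which Se9 keeps its methyl group and O1 has become a hydroxyl oxygen. The selenium-oxygen link, drawn double on the left, is drawn single here, and the stereocentre mark at Se9 is gone.

Both reaction energies are taken between the separate, relaxed molecules of the two sides, the reactant side's energy being taken off the product side's; everything here is at B3LYP-D3(BJ)/def2-SVP in the gas phase, the geometries and harmonic frequencies too; throughout this class one molecule becomes two.

The electronic reaction energy of this step, 5.7 kcal/mol, becomes 3.2 kcal/mol with zero-point energy: the correction amounts to -2.5 kcal/mol.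

Zero-point energy is what vibrations hold even at absolute zero; two molecules made from one have fewer vibrations together than the one had.

Class aside, over 8,144 computed steps in which one molecule becomes two, none larger than 24 non-hydrogen atoms, -3.8 kcal/mol is the median correction, and from -5.0 kcal/mol to -2.4 kcal/mol lie four in five; where no class is known, take 3.8 kcal/mol off the electronic reaction energy and keep a margin of 1.4 kcal/mol.

Set apart as this class, 106 counted steps show a median correction of -2.3 kcal/mol, with -2.7 kcal/mol to -1.9 kcal/mol for four in five; this step's own correction lies inside that range.

For a further step of the class: take 2.3 kcal/mol off its electronic reaction energy to obtain the one with zero-point energy; margin 0.4 kcal/mol, as far as that range reaches from the median; it is the correction's spread that the margin measures: how accurate the reaction energy is at this level is another matter.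

On this step the coarser rule gives 1.9 kcal/mol against 3.2 kcal/mol computed: 1.3 kcal/mol apart, inside the coarser rule's margin of 1.4 kcal/mol.

The class's rule yields 5.7 kcal/mol less 2.3 kcal/mol, that is 3.4 kcal/mol, and leaves 0.2 kcal/mol to the computed 3.2 kcal/mol: inside the class's margin of 0.4 kcal/mol; of the two the class's rule lands nearer.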